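`C=[C:4]([N:5]=[C:1]=O)[CH:2](C)O`

When C2 moves from C4 to C1, what does a hydroxy group on that very carbon change? Two reactions answer this: the hydroxy member, `C=[C:4]([N:5]=[C:1]=O)[CH:2](C)O`, and the hydrogen member, `C=[C:4]([CH2:2]C)[N:5]=[C:1]=O`. Both carry a methyl group on C2, and the one difference is the other group there, hydroxy in one member and hydrogen in the other. The hydroxy member runs as `C=[C:4]([N:5]=[C:1]=O)[CH:2](C)O>>C=[C:4]=[N:5][C:1](=O)[CH:2](C)O`, and the hydrogen member differs from it at that group alone. In the reactant, C4 carries a terminal methylene and C2, and N5 links C4 to C1, which carries the oxygen. In the product, C2 stands on C1, and the oxygen stays there as a carbonyl. C2-C1 forms and C2-C4 breaks, while C4-N5 rises to a double bond and N5-C1 drops to a single bond. At the transition state the reacting atoms C2, C4, N5 and C1 form a ring of four atoms. The varied group sits directly on C2, the one atom that both gains a bond and loses one.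

Two questions stand open. Does this group alter the barrier? And what does it do at the two bonds of C2 in the transition state?

The barrier comes next. Energies are given in electronic energy at ωB97M-V/def2-TZVP//B3LYP-D3(BJ)/def2-SVP in the gas phase, unless something else is named, and a barrier is counted from the minimum at the reactant end of the path. In the calculation, going from the hydrogen member to the hydroxy member raises the barrier in electronic energy above the minimum at the reactant end of the path at ωB97M-V/def2-TZVP//B3LYP-D3(BJ)/def2-SVP in the gas phase by 2.3 kcal/mol, from 91.6 kcal/mol to 93.9 kcal/mol.

Now the transition state of each member. By bond order is meant the Wiberg bond order in the IAO basis, at B3LYP-D3(BJ)/def2-SVP. How far has C2-C4, the bond that breaks, come in each member? The share of its change in bond order that C2-C4 has made at the transition state of the hydroxy member, 76%, is larger than that at the transition state of the hydrogen member, 61%. And C2-C1, the new bond? The share of its change in bond order that C2-C1 has made at the transition state of the hydrogen member, 56%, is larger than that at the transition state of the hydroxy member, 44%. Within the hydroxy member, C2-C4 is further along than C2-C1 at the transition state of the hydroxy member. What of the mean over the two bonds? The mean share of their change in bond order that the two forming and breaking bonds have made at the transition state of the hydrogen member, 59%, and that at the transition state of the hydroxy member, 60%, are about the same. How evenly do they change? The synchronicity at the transition state of the hydroxy member, 0.74, is smaller than that at the transition state of the hydrogen member, 0.95. As for the place on the path, the transition state is central in both members. Where does the step end? The reaction energy in electronic energy between the minima at the two ends of the path at ωB97M-V/def2-TZVP//B3LYP-D3(BJ)/def2-SVP in the gas phase for the hydrogen member, 20.6 kcal/mol, and that for the hydroxy member, 20.0 kcal/mol, are about the same.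

Does the share of change made by C2-C4 at the transition state go along with the barrier in this pair? In this pair the lower barrier in electronic energy above the minimum at the reactant end of the path at ωB97M-V/def2-TZVP//B3LYP-D3(BJ)/def2-SVP in the gas phase goes with the smaller share of its change in bond order that C2-C4 has made at the transition state.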